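The alkyne `FC(F)(F)[C:2]#[CH:7]` carries the trifluoromethyl group on C2 and a single hydrogen on C7, the two carbons joined by the triple bond. Its partner, boron trichloride, `Cl[B:1](Cl)[Cl:5]`, has three chlorines on B1, one of them labelled Cl5. The product is `FC(F)(F)/[C:2](=[CH:7]/[B:1](Cl)Cl)[Cl:5]`, an alkenyl dichloroborane. The step drawn here, read from left to right, is a haloboration of an alkyne, boron and the halogen adding to one side over four centres.

On the product side two bonds are new: C7-B1 joins the terminal carbon to boron, and C2-Cl5 joins the internal carbon to chlorine. B1-Cl5 breaks, and Cl5 passes from B1 to C2. The triple bond between C2 and C7 is drawn as a double bond in the product. There C2 bears the trifluoromethyl group and Cl5, while C7 bears its hydrogen and B1. In the product B1 carries C7 and two chlorines, three neighbours as in the reactant. Across the double bond, the drawing places B1 and Cl5 on one side, and the trifluoromethyl group and the hydrogen on the other.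

The energies are electronic, in the gas phase; the geometries come from B3LYP-D3(BJ)/def2-SVP and stay the same at both levels; by reaction energy is meant the difference between the separate, relaxed molecules of the two sides. At M06-2X/def2-TZVP this step's reaction energy is -20.9 kcal/mol; at ωB97M-V/def2-TZVP it is -21.5 kcal/mol: the reaction energy shifts by -0.6 kcal/mol. For this class (62 counted steps), the same change of level shifts the reaction energy by -1.2 kcal/mol in the median, by -1.7 kcal/mol to -0.5 kcal/mol in eight of ten; this step, one of those counted, lies inside that span. With a further step of this class in hand, the estimate of the reaction energy at ωB97M-V/def2-TZVP is the value at M06-2X/def2-TZVP less 1.2 kcal/mol, usually to within 0.7 kcal/mol, as far as that span reaches from the median; such a margin covers the move from one level to the other and says nothing of the error left at the second. Worked on this step, -20.9 kcal/mol less 1.2 kcal/mol makes -22.1 kcal/mol; at ωB97M-V/def2-TZVP the calculation gives -21.5 kcal/mol; the difference, 0.6 kcal/mol, is inside the margin.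

How often such an estimate holds was counted on some computed cases of the class; for further cases it may hold less often.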